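Look at two molecules on the board, the diene `Cl[C:1]([CH:9]=[CH2:5])=[CH2:6]` and the alkene `COC(=O)[C:7](CO)=[CH2:2]`: every path you meet today starts from this same pair. What can differ between the paths? The diene has two end carbons, C5 and C6, and its chlorine stands on C1, which is bonded to C6 and C9. The alkene offers two carbons: C7, which carries the ester group and the hydroxymethyl group, and C2, a methylene end. That gives you two ways to join them.

In the para orientation, C5-C7 forms and C6-C2 forms, as in `Cl[C:1]([CH:9]=[CH2:5])=[CH2:6].COC(=O)[C:7](CO)=[CH2:2]>>COC(=O)[C@@:7]1(CO)[CH2:5][CH:9]=[C:1](Cl)[CH2:6][CH2:2]1`, and you arrive at `COC(=O)[C@@:7]1(CO)[CH2:5][CH:9]=[C:1](Cl)[CH2:6][CH2:2]1`. In the meta orientation, C5-C2 forms and C6-C7 forms, and you arrive at `COC(=O)[C@@:7]1(CO)[CH2:2][CH2:5][CH:9]=[C:1](Cl)[CH2:6]1`. Whichever way you go, C9-C1 rises to a double bond. C5-C9 drops to a single bond, C1-C6 drops to a single bond, and C7-C2 drops to a single bond as well. Each orientation comes under two names, endo and exo, and that gives four paths: endo para, exo para, endo meta and exo meta. In all four the reacting atoms form a ring of six atoms at the transition state, with the diene s-cis.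

Two questions stand open. How far has each new bond come at the transition state? And how high is each barrier?

Take the bonds to begin with. By bond order is meant the Wiberg bond order in the IAO basis, by charge the IAO charge, at B3LYP-D3(BJ)/def2-SVP. Start with endo para, where you watch C5-C7 and C6-C2. C5-C7 has made 22% of its change in bond order at the transition state of the endo para path, and C6-C2 has made 46% of its change in bond order. Exo para has the same two new bonds: C5-C7 has made 24% of its change in bond order at the transition state of the exo para path, and C6-C2 has made 43% of its change in bond order. Now go to the meta orientation, where the new bonds are C5-C2 and C6-C7. C5-C2 has made 44% of its change in bond order at the transition state of the endo meta path, and C6-C7 has made 25% of its change in bond order. Next stands exo meta: C5-C2 has made 42% of its change in bond order at the transition state of the exo meta path, and C6-C7 has made 24% of its change in bond order.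

How high, then, are these transition states? Energies are given in electronic energy at ωB97M-V/def2-TZVP//B3LYP-D3(BJ)/def2-SVP in the gas phase, unless something else is named, and a barrier is counted from the separated molecules. In rising order of the barrier in electronic energy above the separated molecules at ωB97M-V/def2-TZVP//B3LYP-D3(BJ)/def2-SVP in the gas phase: the exo para path, 17.6 kcal/mol, and the endo para path, 18.0 kcal/mol, and the endo meta path, 18.1 kcal/mol, and the exo meta path, 18.3 kcal/mol, about the same.

Can you pick between the two para paths? The exo para path and the endo para path lie too close to name a winner. For that pair, the barrier in electronic energy above the separated molecules at ωB97M-V/def2-TZVP//B3LYP-D3(BJ)/def2-SVP in the gas phase of the exo para path and that of the endo para path lie 0.4 kcal/mol apart, which counts as about the same. Now set endo meta beside exo para: the barrier in electronic energy above the separated molecules at ωB97M-V/def2-TZVP//B3LYP-D3(BJ)/def2-SVP in the gas phase of the exo para path and that of the endo meta path lie 0.5 kcal/mol apart, which counts as about the same. Set exo meta beside exo para as well: the barrier in electronic energy above the separated molecules at ωB97M-V/def2-TZVP//B3LYP-D3(BJ)/def2-SVP in the gas phase of the exo para path and that of the exo meta path lie 0.7 kcal/mol apart, which counts as about the same. Over the whole series you have a range of 0.7 kcal/mol between the lowest and the highest value of the barrier in electronic energy above the separated molecules at ωB97M-V/def2-TZVP//B3LYP-D3(BJ)/def2-SVP in the gas phase in the series.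

And the two sides of the reaction, how do they compare in energy? In rising order of the reaction energy in electronic energy between the separate, relaxed molecules of the two sides at ωB97M-V/def2-TZVP//B3LYP-D3(BJ)/def2-SVP in the gas phase: the endo meta path, -48.7 kcal/mol, and the endo para path, -48.7 kcal/mol, and the exo meta path, -48.7 kcal/mol, and the exo para path, -48.7 kcal/mol, about the same.

Where do the transition states stand along each path? The transition state is early in all four paths. Which of the two new bonds has come further? At the transition state of the endo para path, C5-C7 is less advanced than C6-C2, and at the transition state of the exo para path, C5-C7 is less advanced than C6-C2. Turn to endo meta: C5-C2 is further along than C6-C7 at the transition state of the endo meta path.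

One more look: what charge do the alkene carbons C7 and C2 carry in each path? Endo para has -0.08 e on C7 at the transition state of the endo para path and -0.23 e on C2. Exo para has -0.08 e on C7 at the transition state of the exo para path and -0.23 e on C2. Endo meta has -0.07 e on C7 at the transition state of the endo meta path and -0.25 e on C2. Exo meta has -0.07 e on C7 at the transition state of the exo meta path and -0.25 e on C2.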